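I start with the two molecules as drawn: `N#C[c:8]1[cH:2][cH:5]o[cH:4]1` and `COC(=O)[C:6](CO)=[CH2:7]`. The first is a furan ring of five atoms: C4, C8, C2, C5 and the ring oxygen. The cyano group sits on C8. C4 stands right next to C8, and C2 separates C5 from it. C4 and C5 each carry a hydrogen and touch the ring oxygen. The second molecule has the double bond C6-C7. C6 carries the ester group and the hydroxymethyl group. C7 is a methylene end.

The diene ends are C4 and C5. I see two ways to pair them with C6 and C7. In the para paths C5-C6 and C4-C7 form, as in `N#C[c:8]1[cH:2][cH:5]o[cH:4]1.COC(=O)[C:6](CO)=[CH2:7]>>COC(=O)[C@@:6]1(CO)[C@H:5]2O[C@H:4]([C:8](C#N)=[CH:2]2)[CH2:7]1`. In the meta paths C5-C7 and C4-C6 form, as in `N#C[c:8]1[cH:2][cH:5]o[cH:4]1.COC(=O)[C:6](CO)=[CH2:7]>>COC(=O)[C@@:6]1(CO)[C@@H:4]2O[C@@H:5]([CH:2]=[C:8]2C#N)[CH2:7]1`. In all four, C2-C8 rises to a double bond. C5-C2 and C8-C4 drop to single bonds, and so does C6-C7. Either way the reacting atoms form a ring of six atoms at the transition state. Each pairing comes in two shapes, endo and exo, named by the ester group. That gives four paths: exo para, endo para, endo meta and exo meta.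

Which of them comes with the lowest barrier? The forecaster reasoned that the diene end remote from the cyano group would be the more nucleophilic one and would seek C6, mistaking that carbon for the electron-poor end of the alkene, which in this acrylate is C7. The forecaster argued that the meta paths would also suffer from C6 bonding right beside the cyano-bearing carbon. The forecaster expected that both para paths would lie below both meta paths. The forecaster thought that an endo ester carbonyl would engage the diene pi system and that the hydroxymethyl group would reach the ring oxygen. The forecaster judged that each endo path would lie below its exo partner. The forecaster expected that the barriers would rise from endo para through exo para and endo meta to exo meta.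

Unless something else is named, barriers are counted from the separated molecules and given in electronic energy, in the gas phase, at ωB97M-V/def2-TZVP//B3LYP-D3(BJ)/def2-SVP. On the four barriers: the blind forecast that the barriers would rise in the order the endo para path, the exo para path, the endo meta path and the exo meta path holds as far as the calculation tells them apart: in rising order of the barrier in electronic energy above the separated molecules at ωB97M-V/def2-TZVP//B3LYP-D3(BJ)/def2-SVP in the gas phase: the endo meta path, 17.5 kcal/mol, and the exo para path, 18.4 kcal/mol, and the endo para path, 18.5 kcal/mol, about the same; the exo meta path, 21.0 kcal/mol.

I take the endo meta and exo para paths next. The barrier in electronic energy above the separated molecules at ωB97M-V/def2-TZVP//B3LYP-D3(BJ)/def2-SVP in the gas phase of the exo para path and that of the endo meta path lie 0.9 kcal/mol apart, which counts as about the same. The endo meta path and the exo para path lie too close to name a winner. Now the two endo paths. The barrier in electronic energy above the separated molecules at ωB97M-V/def2-TZVP//B3LYP-D3(BJ)/def2-SVP in the gas phase of the endo meta path and that of the endo para path lie 1.0 kcal/mol apart, which counts as about the same. Then the two meta paths. The barrier in electronic energy above the separated molecules at ωB97M-V/def2-TZVP//B3LYP-D3(BJ)/def2-SVP in the gas phase of the endo meta path lies 3.5 kcal/mol below that of the exo meta path.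

I move on to the transition states themselves. Bond orders are Wiberg bond orders in the IAO basis and charges are IAO charges, at B3LYP-D3(BJ)/def2-SVP. The transition state is central in all four paths.

I go through them one at a time, starting with the exo para path. The two forming bonds have made 42% of their change in bond order on average at the transition state of the exo para path. C4-C7 is further along than C5-C6 at the transition state of the exo para path. Its saddle point shows a synchronicity of 0.64 at the transition state of the exo para path.

Now the endo para path. The two forming bonds have made 42% of their change in bond order on average at the transition state of the endo para path. At the transition state of the endo para path, C5-C6 is less advanced than C4-C7. I note a synchronicity of 0.59 at the transition state of the endo para path.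

On to the endo meta path. The two forming bonds have made 45% of their change in bond order on average at the transition state of the endo meta path. At the transition state of the endo meta path, C5-C7 is further along than C4-C6. Here I read a synchronicity of 0.74 at the transition state of the endo meta path.

That leaves the exo meta path. The two forming bonds have made 45% of their change in bond order on average at the transition state of the exo meta path. Its saddle point has a synchronicity of 0.82 at the transition state of the exo meta path.

Now the charge on C7. The para paths show -0.26 e on C7 at the transition state of the exo para path and -0.25 e on C7 at the transition state of the endo para path. The meta paths show -0.25 e on C7 at the transition state of the endo meta path and -0.26 e on C7 at the transition state of the exo meta path.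

I finish with the two sides of each reaction. In rising order of the reaction energy in electronic energy between the separate, relaxed molecules of the two sides at ωB97M-V/def2-TZVP//B3LYP-D3(BJ)/def2-SVP in the gas phase: the endo meta path, -15.7 kcal/mol, and the endo para path, -15.1 kcal/mol, and the exo para path, -14.9 kcal/mol, about the same; the exo meta path, -13.5 kcal/mol.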